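Which of all these numbers is the barrier of this step?

The bonds to make and break stand in the drawing: `CC(C)(C)[C-:1]([CH:4]=[CH2:8])[N+:2](C)=[CH2:9]>>CC(C)(C)[C:1]1=[CH:4][CH2:8][CH2:9][N:2]1C`. C9-C8 forms, and this is the one new bond. N2-C9 drops to a single bond, C4-C8 drops to a single bond, and C1-C4 rises to a double bond. The reactant carries a formal minus charge on C1 and a formal plus charge on N2, and the product carries neither. C1 bears the tert-butyl group throughout, and N2 keeps its methyl group. The product has a ring of five atoms.

As drawn, from left to right, this step is a 1,5-electrocyclisation of a C-vinyl azomethine ylide.

One saddle point lies between these two structures, and your question has three parts. How high does it stand above the reactant? Does that height change with the kind of energy we count? Does it change with the level of theory on the same geometries?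

We need a convention before any number appears. The level is ωB97M-V/def2-TZVP//B3LYP-D3(BJ)/def2-SVP in the gas phase and the energies are given in electronic energy, unless something else is named; a barrier is counted from the reactant at its lowest located minimum. With that convention the calculation finds a barrier in electronic energy above the reactant at its lowest located minimum at ωB97M-V/def2-TZVP//B3LYP-D3(BJ)/def2-SVP in the gas phase that comes to 4.7 kcal/mol. The other kinds of energy start from this bare value. Zero-point energy comes in next, and the step then shows a barrier in electronic energy with zero-point energy above the reactant at its lowest located minimum at ωB97M-V/def2-TZVP//B3LYP-D3(BJ)/def2-SVP in the gas phase that comes to 4.5 kcal/mol. Passing to enthalpy, we reach a barrier in enthalpy above the reactant at its lowest located minimum at ωB97M-V/def2-TZVP//B3LYP-D3(BJ)/def2-SVP in the gas phase that comes to 4.1 kcal/mol.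

The free energy of activation is the gap in free energy between the saddle point and the reactant at its lowest located minimum. The harmonic treatment gives a barrier in free energy (harmonic, 1 atm) above the reactant at its lowest located minimum at ωB97M-V/def2-TZVP//B3LYP-D3(BJ)/def2-SVP in the gas phase that comes to 4.9 kcal/mol. Changing the treatment of the low modes gives a barrier in free energy (low modes after Grimme, 1 atm) above the reactant at its lowest located minimum at ωB97M-V/def2-TZVP//B3LYP-D3(BJ)/def2-SVP in the gas phase that comes to 4.9 kcal/mol. The standard state comes next, and the harmonic treatment now has a barrier in free energy (harmonic, 1 M) above the reactant at its lowest located minimum at ωB97M-V/def2-TZVP//B3LYP-D3(BJ)/def2-SVP in the gas phase that comes to 4.9 kcal/mol. The other treatment has a barrier in free energy (low modes after Grimme, 1 M) above the reactant at its lowest located minimum at ωB97M-V/def2-TZVP//B3LYP-D3(BJ)/def2-SVP in the gas phase that comes to 4.9 kcal/mol.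

Now hold the geometries still and change the method. On the geometries optimised at B3LYP-D3(BJ)/def2-SVP, the saddle point's and those of the minima on both sides, the barrier in electronic energy above the reactant at its lowest located minimum in the gas phase comes to 6.3 kcal/mol at B3LYP-D3(BJ)/def2-SVP, 6.6 kcal/mol at B3LYP-D3(BJ)/def2-TZVP, 5.2 kcal/mol at ωB97X-D/def2-SVP, 5.6 kcal/mol at ωB97X-D/def2-TZVP and 4.7 kcal/mol at ωB97M-V/def2-TZVP. Start from the level of the geometries and change the basis set alone: set against B3LYP-D3(BJ)/def2-SVP, B3LYP-D3(BJ)/def2-TZVP//B3LYP-D3(BJ)/def2-SVP moves the barrier, counted from the reactant at its lowest located minimum, by 0.3 kcal/mol, which counts as about the same, both in electronic energy in the gas phase. A change of functional comes next: set against B3LYP-D3(BJ)/def2-SVP, ωB97X-D/def2-SVP//B3LYP-D3(BJ)/def2-SVP lowers the barrier, counted from the reactant at its lowest located minimum, by 1.1 kcal/mol, both in electronic energy in the gas phase. The functional and the basis set both change in the third comparison: set against B3LYP-D3(BJ)/def2-SVP, ωB97X-D/def2-TZVP//B3LYP-D3(BJ)/def2-SVP moves the barrier, counted from the reactant at its lowest located minimum, by 0.7 kcal/mol, which counts as about the same, both in electronic energy in the gas phase.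

Last, where does the step lead? The path has a -49.6 kcal/mol reaction energy in electronic energy between the minima at the two ends of the path at B3LYP-D3(BJ)/def2-SVP in the gas phase. The step ends with a -56.5 kcal/mol reaction energy in electronic energy between the minima at the two ends of the path at ωB97M-V/def2-TZVP//B3LYP-D3(BJ)/def2-SVP in the gas phase.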